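Seeing `O=[c:7]1[o:1][n:3][c:6](-[c:9]2ccc(-c3cccc(Cl)c3)cc2)[o:4]1>>O=[C:7]=[O:1].Clc1cccc(-c2cc[c:9]([N:3]=[C:6]=[O:4])cc2)c1`, the forecaster thought of one continuous motion that would take the five-membered ring apart.

As drawn, from left to right, this step is a loss of carbon dioxide from a dioxazolone to an isocyanate (the Lossen type).

As drawn, the ring holds C7, O1, N3, C6 and O4, with a further oxygen double-bonded to C7 and the aryl group attached to C6 through C9. Three bonds must break, namely C9-C6, N3-O1 and C7-O4, and one must form, C9-N3. C7 leaves with O1 and its exocyclic oxygen as carbon dioxide, while C6 and O4 stay on N3 as the isocyanate group, which C9 holds through N3.

The forecaster reasoned that the aryl group would slide from C6 onto N3 as N3-O1 cleaved. It reasoned that a rigid ring with a weak nitrogen-oxygen bond would give way to two very stable cumulenes, and it judged the driving force to be strong. The forecaster argued that the barrier would be set mainly by the cost of stretching the nitrogen-oxygen bond before the aryl shift and the loss of carbon dioxide had delivered much stabilization. The forecaster thought the aryl group should migrate well because its pi system could bridge C6 and N3. At the transition state, C7-O4 was expected to be moderately stretched. The forming bond C9-N3 was expected to be still long there. The forecaster judged that bond breaking would be under way while the new bond would be only partly made; it concluded that the transition state should be central.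

How high is the climb in the calculation? What follows is electronic energy with zero-point energy at ωB97M-V/def2-TZVP on geometries from B3LYP-D3(BJ)/def2-SVP in the gas phase wherever nothing else is named, with each barrier counted from the minimum at the reactant end of the path. For this step the calculation gives a 41.8 kcal/mol barrier in electronic energy with zero-point energy above the minimum at the reactant end of the path at ωB97M-V/def2-TZVP//B3LYP-D3(BJ)/def2-SVP in the gas phase. The blind forecast of 31.0 kcal/mol for the barrier in electronic energy with zero-point energy above the minimum at the reactant end of the path at ωB97M-V/def2-TZVP//B3LYP-D3(BJ)/def2-SVP in the gas phase was 10.8 kcal/mol too low. The step as drawn comes with a -42.9 kcal/mol reaction energy in electronic energy with zero-point energy between the minima at the two ends of the path at ωB97M-V/def2-TZVP//B3LYP-D3(BJ)/def2-SVP in the gas phase.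

The geometry comes next, beginning with the one new bond. Computed structures place C9-N3 measuring 1.39 Å at the product end of the path beside C9-N3 measuring 2.14 Å at the transition state. The forecast of 2.05 Å for C9-N3 was 0.09 Å too short, which counts as a hit.

The ring bond on the side of the departing carbon dioxide runs from C7-O4 measuring 1.38 Å at the reactant end of the path to C7-O4 measuring 2.07 Å at the transition state. The forecast of 1.75 Å for C7-O4 was 0.32 Å too short.

Two more bonds complete the set of four. The nitrogen-oxygen ring bond runs from N3-O1 measuring 1.41 Å at the reactant end of the path to N3-O1 measuring 1.94 Å at the transition state. The bond that holds the aryl group on C6 runs from C9-C6 measuring 1.46 Å at the reactant end of the path to C9-C6 measuring 1.53 Å at the transition state.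

What does the motion across the barrier look like? The optimised structure has a single imaginary frequency of 439i cm-1. Within that mode, N3-O1 makes up 42% of the stretching of the four forming and breaking bonds in the imaginary mode, and C7-O4 makes up 36% of the stretching of the four forming and breaking bonds in the imaginary mode. For the two bonds at the aryl group, C9-N3 makes up 21% of the stretching of the four forming and breaking bonds in the imaginary mode, and C9-C6 makes up 1% of the stretching of the four forming and breaking bonds in the imaginary mode.

How far has each bond come, and what happens to the electrons on the ring oxygens? By bond order is meant the Wiberg bond order in the IAO basis, by charge the IAO charge, at B3LYP-D3(BJ)/def2-SVP. The oxygen that stays with the isocyanate group runs from O4 with a charge of -0.30 e at the reactant end of the path to O4 with a charge of -0.46 e at the transition state. The oxygen that leaves in carbon dioxide runs from O1 with a charge of -0.21 e at the reactant end of the path to O1 with a charge of -0.31 e at the transition state.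

The two bonds that stay within the fragments appear with a C6-O4 bond order of 1.48 and an O1-C7 bond order of 1.66. Among the bonds that break, the bond order of N3-O1 at the transition state, 0.35, is smaller than that of C9-C6, 0.85. On the whole course of the step, along the path the bonds change in one stage. In the sequence of events, along the path N3-O1 changes before C9-N3, and along the path C7-O4 changes before C9-N3.

Bond by bond, C9-N3 stands at 16% of its change in bond order at the transition state, and C9-C6 stands at 21% of its change in bond order. For the two ring bonds to oxygen, N3-O1 stands at 65% of its change in bond order, and C7-O4 stands at 77% of its change in bond order. The structure as a whole has a synchronicity of 0.61 at the transition state, and the four forming and breaking bonds have made 45% of their change in bond order on average at the transition state. The blind forecast that the transition state would be central holds: this is a central transition state.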